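Notes to self on the allyl vinyl ether rearrangement, starting at the reactant end with every bond still as drawn. The reactant is `CS/[CH:8]=[CH:3]/[O:5][CH2:2][CH:4]=[CH2:7]` and the product is `CS[C@H:8]([CH2:7][CH:4]=[CH2:2])[CH:3]=[O:5]`.

Reading the connectivity. O5 links the allyl carbon C2 to the vinyl carbon C3. C3 is double-bonded to C8, and C8 carries the methylthio group. On the allyl side C2 is single-bonded to C4, and C4 is double-bonded to the terminal methylene C7. In the product C8 is joined to C7, O5 is no longer attached to C2, and C3 with O5 has become an aldehyde.

The bookkeeping, bond by bond. C8-C7 forms. O5-C2 breaks. C3-O5 rises to a double bond. C2-C4 rises to a double bond. C8-C3 drops to a single bond. C4-C7 drops to a single bond. The reacting atoms C8, C3, O5, C2, C4 and C7 make a ring of six atoms at the transition state, and its shape is a chair.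

Questions to keep in view while walking along the path. Where do C8-C7 and O5-C2 stand at the two ends of the stretch in which the bonds change? Where in that stretch does the transition state lie? How high is the barrier? Do the bond that forms and the bond that breaks change together or one after the other?

Conventions, so that I can still read the numbers months from now: charges are IAO charges and bond orders are Wiberg bond orders in the IAO basis. For the energies, the level is B3LYP-D3(BJ)/def2-SVP in the gas phase and the energies are given in electronic energy, unless something else is named; a barrier is counted from the minimum at the reactant end of the path.

Start of the stretch. The things to look at are the gap between the two carbon ends and the state of the ether bond: at 1% of the stretch of the path in which the bonds change the electronic energy at B3LYP-D3(BJ)/def2-SVP in the gas phase is 10.1 kcal/mol above the minimum at the reactant end of the path, with C8-C7 at 2.71 Å (bond order 0.04), O5-C2 at 1.48 Å (0.88).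

Next, the location of the saddle point. In the calculation the transition state lies at 40% of the stretch of the path in which the bonds change. The quantity I care about there is the height, which comes out as a 23.9 kcal/mol barrier in electronic energy above the minimum at the reactant end of the path at B3LYP-D3(BJ)/def2-SVP in the gas phase. A single point on the same geometry gives a 30.4 kcal/mol barrier in electronic energy above the minimum at the reactant end of the path at ωB97M-V/def2-TZVP//B3LYP-D3(BJ)/def2-SVP in the gas phase.

Now the far end of the stretch. Same two bonds to look at, plus the energy relative to the starting minimum: at 99% of the stretch of the path in which the bonds change the electronic energy at B3LYP-D3(BJ)/def2-SVP in the gas phase is 3.1 kcal/mol below the minimum at the reactant end of the path, with C8-C7 at 1.63 Å (bond order 0.91), O5-C2 at 2.50 Å (0.03).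

That leaves the question of sequence. Each bond has its own midpoint of change, worth noting down. The computed path shows that O5-C2 reaches half of its change at 35% of the stretch of the path in which the bonds change, and that C8-C7 reaches half of its change at 58% of that stretch. As for the order of the two, along the path C8-C7 lags behind O5-C2.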